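In `C1CC1[N+:1](=[CH2:3])[O-:6].COC[C:5]#[C:7]C>>COC[C:5]1=[C:7](C)[CH2:3][N:1](C2CC2)[O:6]1`, the bonds to make are C3-C7, from the methylene carbon of the nitrone to the methyl-bearing carbon of the alkyne, and O6-C5, from the nitrone oxygen to the other alkyne carbon. Neither molecule has to lose a bond outright: C3-N1 drops to a single bond, and C7-C5 drops from a triple to a double bond. The nitrone is a small molecule with N1 at its centre. That nitrogen has a formal plus charge and carries three things: a cyclopropyl group, the methylene carbon C3 and the oxygen O6, which has the formal minus charge. C3 has two hydrogens and no other substituent. The alkyne is an open chain with its triple bond inside the chain, and neither alkyne carbon has a hydrogen. C5 carries a methoxymethyl group, and C7 carries a methyl group. The new feature of the product is a five-membered ring of N1, C3, C7, C5 and O6, with its one double bond between the two old alkyne carbons and no formal charge left on N1 or O6.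

For this reaction's class there is a card (the numbers of one class's reactions, counted together), made from 57 reactions that we computed ourselves; as drawn, each is a 1,3-dipolar cycloaddition of a nitrone to an alkyne; without exception they pair a nitrone with a disubstituted alkyne. The setting: electronic energy, ωB97M-V/def2-TZVP//B3LYP-D3(BJ)/def2-SVP, the gas phase; a barrier is measured from the separated molecules. Half of the card's barriers lie under 12.0 kcal/mol, half over it; the middle eight tenths reach from 6.5 kcal/mol to 14.5 kcal/mol. On its own members, one left out at a time, the card's estimate errs by 2.3 kcal/mol on the mean and stays within two kcal/mol for 61% of them. For this reaction, left out of the count, the card says 11.9 kcal/mol. The barrier that the calculation finds for this reaction is 14.2 kcal/mol. Held against the range that eight in ten of the card's barriers fill, this barrier lies inside it. The estimate missed by 2.3 kcal/mol, too low; that is about as large as the card's mean error of 2.3 kcal/mol. At the saddle point, for C3-C7 eight of ten of the card's reactions have 2.07 Å to 2.28 Å, the card estimates 2.20 Å, and the calculation gives 2.12 Å; for O6-C5 eight of ten of the card's reactions have 2.02 Å to 2.32 Å, the card estimates 2.12 Å, and the calculation gives 2.17 Å.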